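`COc1ccccc1[C:9]1=[CH:8][CH2:1][C:6](=[O:3])[CH2:4]1`

I start from the bonds: C1-C6 and C4-C6 have to break, and C6 leaves with O3 as carbon monoxide, `[C-:6]#[O+:3]`, with C6-O3 ending as its triple bond. In what remains, C1-C8 rises to a double bond, C9-C4 rises to a double bond, and C8-C9 drops to a single bond. So the five-membered ring of the ketone `COc1ccccc1C1=CCC(=O)C1` gives up its carbonyl carbon and opens into the diene `C=CC(=C)c1ccccc1OC`, and the methoxyphenyl group simply rides along.

Anyone planning to make that diene this way wants one figure: how high is the barrier? But when a computational colleague quotes me "the barrier", what exactly am I being told? Which kind of energy is it, and which level of theory stands behind it? How far does the figure move when either one changes?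

What follows is electronic energy at ωB97M-V/def2-TZVP on geometries from B3LYP-D3(BJ)/def2-SVP in the gas phase wherever nothing else is named, with each barrier counted from the reactant at its lowest located minimum. On that footing, the calculation places this saddle point at a 56.2 kcal/mol barrier in electronic energy above the reactant at its lowest located minimum at ωB97M-V/def2-TZVP//B3LYP-D3(BJ)/def2-SVP in the gas phase. That figure is the bare electronic energy, so I go through the other kinds of energy one at a time.

With zero-point energy included, the step shows a 53.5 kcal/mol barrier in electronic energy with zero-point energy above the reactant at its lowest located minimum at ωB97M-V/def2-TZVP//B3LYP-D3(BJ)/def2-SVP in the gas phase, and going from electronic energy to electronic energy with zero-point energy at B3LYP-D3(BJ)/def2-SVP in the gas phase lowers the barrier, counted from the reactant at its lowest located minimum, by 2.7 kcal/mol. As enthalpy, the step has a 54.0 kcal/mol barrier in enthalpy above the reactant at its lowest located minimum at ωB97M-V/def2-TZVP//B3LYP-D3(BJ)/def2-SVP in the gas phase, and going from electronic energy to enthalpy at B3LYP-D3(BJ)/def2-SVP in the gas phase lowers the barrier, counted from the reactant at its lowest located minimum, by 2.2 kcal/mol.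

The next kind gives the step a 52.9 kcal/mol barrier in free energy (harmonic, 1 atm) above the reactant at its lowest located minimum at ωB97M-V/def2-TZVP//B3LYP-D3(BJ)/def2-SVP in the gas phase, and going from electronic energy to free energy (harmonic, 1 atm) at B3LYP-D3(BJ)/def2-SVP in the gas phase lowers the barrier, counted from the reactant at its lowest located minimum, by 3.3 kcal/mol. The free energy of activation is the gap between the saddle point and the starting molecule, and it is the quantity a rate is worked out from. A different treatment of the low modes gives a 53.1 kcal/mol barrier in free energy (low modes after Grimme, 1 atm) above the reactant at its lowest located minimum at ωB97M-V/def2-TZVP//B3LYP-D3(BJ)/def2-SVP in the gas phase, and going from electronic energy to free energy (low modes after Grimme, 1 atm) at B3LYP-D3(BJ)/def2-SVP in the gas phase lowers the barrier, counted from the reactant at its lowest located minimum, by 3.1 kcal/mol.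

The standard state is the remaining choice. For the harmonic treatment, the step has a 52.9 kcal/mol barrier in free energy (harmonic, 1 M) above the reactant at its lowest located minimum at ωB97M-V/def2-TZVP//B3LYP-D3(BJ)/def2-SVP in the gas phase, and going from electronic energy to free energy (harmonic, 1 M) at B3LYP-D3(BJ)/def2-SVP in the gas phase lowers the barrier, counted from the reactant at its lowest located minimum, by 3.3 kcal/mol. For the Grimme treatment, it has a 53.1 kcal/mol barrier in free energy (low modes after Grimme, 1 M) above the reactant at its lowest located minimum at ωB97M-V/def2-TZVP//B3LYP-D3(BJ)/def2-SVP in the gas phase, and going from electronic energy to free energy (low modes after Grimme, 1 M) at B3LYP-D3(BJ)/def2-SVP in the gas phase lowers the barrier, counted from the reactant at its lowest located minimum, by 3.1 kcal/mol.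

Now I hold the structures as they are and change the method. With the saddle point and the minima on both sides kept as optimised at B3LYP-D3(BJ)/def2-SVP, the barrier in electronic energy above the reactant at its lowest located minimum in the gas phase comes to 54.7 kcal/mol at B3LYP-D3(BJ)/def2-SVP, 54.4 kcal/mol at B3LYP/6-31G(d), 52.9 kcal/mol at B3LYP-D3(BJ)/6-31G(d), 51.1 kcal/mol at B3LYP-D3(BJ)/def2-TZVP and 56.2 kcal/mol at ωB97M-V/def2-TZVP. Taking these one at a time, in electronic energy in the gas phase, the change from B3LYP-D3(BJ)/def2-SVP to B3LYP/6-31G(d)//B3LYP-D3(BJ)/def2-SVP moves the barrier, counted from the reactant at its lowest located minimum, by 0.4 kcal/mol, which counts as about the same. For the remaining two, in electronic energy in the gas phase, the change from B3LYP-D3(BJ)/def2-SVP to B3LYP-D3(BJ)/6-31G(d)//B3LYP-D3(BJ)/def2-SVP lowers the barrier, counted from the reactant at its lowest located minimum, by 1.8 kcal/mol, and in electronic energy in the gas phase, the change from B3LYP-D3(BJ)/def2-SVP to B3LYP-D3(BJ)/def2-TZVP//B3LYP-D3(BJ)/def2-SVP lowers the barrier, counted from the reactant at its lowest located minimum, by 3.6 kcal/mol.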